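`C=CC[N+:4](=[CH2:2])[O-:9].C[Se][CH:6]=[CH2:5]`

Let us start with the bonds. Two bonds have to be made here: C2-C6 forms and O9-C5 forms. You can read both off the labelled reaction, `C=CC[N+:4](=[CH2:2])[O-:9].C[Se][CH:6]=[CH2:5]>>C=CC[N:4]1[CH2:2][C@H:6]([Se]C)[CH2:5][O:9]1`.

Look at the two partners. In `C=CC[N+:4](=[CH2:2])[O-:9]` the nitrogen N4 carries a formal positive charge, an allyl group, the methylene carbon C2 through a double bond, and the negatively charged oxygen O9. In `C[Se][CH:6]=[CH2:5]` the carbon C6 bears the methylselanyl group and C5 is the methylene end of the double bond. Which end meets which? C2 goes to the selenium-bearing carbon C6, and O9 goes to C5. In the drawn structures C2-N4 drops to a single bond, and C6-C5 drops to a single bond as well. The product `C=CCN1C[C@H]([Se]C)CO1` is a ring of five members, with the selenium substituent on a stereocentre. At the transition state the reacting atoms form a ring of five atoms, and its shape is exo.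

What is open? Three things. How long are the two new bonds at the start of the stretch in which the bonds change, and what does the energy stand at there? Where on that stretch does the transition state lie, and how high is it? And how far along is each new bond at that point?

You need two conventions before any number. On energies: unless something else is named, an energy here is an electronic energy at B3LYP-D3(BJ)/def2-SVP in the gas phase, and a barrier is counted from the complex of the two partners. On the bonds: by bond order is meant the Wiberg bond order in the IAO basis.

Now walk the path from the reactant end. Keep your eyes on the two gaps, from C2 to C6 and from O9 to C5. In the calculation, 2% into the stretch of the path in which the bonds change, the electronic energy at B3LYP-D3(BJ)/def2-SVP in the gas phase stands at 7.8 kcal/mol above the complex of the two partners; C2-C6 is 2.76 Å long (bond order 0.05), O9-C5 is 2.54 Å long (0.06).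

Next, look for the top. Where is it? On the computed path, the transition state lies at 50% of the stretch of the path in which the bonds change. What do the two gaps look like there? The optimised path has this: 50% into the stretch of the path in which the bonds change, the electronic energy at B3LYP-D3(BJ)/def2-SVP in the gas phase stands at 19.6 kcal/mol above the complex of the two partners; C2-C6 is 2.14 Å long (bond order 0.42), O9-C5 is 2.11 Å long (0.37). Does either new bond stand out at that point? As for the pair, C2-C6 and O9-C5 are about equally far along at the transition state. And as a place on the path, judged by how far the bond changes have come, the transition state is central.

How high is the top, then? The path's own level yields a 19.6 kcal/mol barrier in electronic energy above the complex of the two partners at B3LYP-D3(BJ)/def2-SVP in the gas phase. A second energy on the same geometry comes out as a 21.8 kcal/mol barrier in electronic energy above the complex of the two partners at ωB97M-V/def2-TZVP//B3LYP-D3(BJ)/def2-SVP in the gas phase.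

Is there any pause on the way across? According to the bond orders, along the path the bonds change in one stage.

Finally, go on to the product end and look once again at the same two distances, now inside the closing ring. There, 96% into the stretch of the path in which the bonds change, the electronic energy at B3LYP-D3(BJ)/def2-SVP in the gas phase stands at 9.3 kcal/mol below the complex of the two partners; C2-C6 is 1.61 Å long (bond order 0.94), O9-C5 is 1.63 Å long (0.85).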